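Start with the groups on the reacting atoms in the step as drawn: `O=S(=O)(c1ccccc1)[CH:1]=[N+:4]=[N-:9].CS[CH:2]=[CH2:8]>>CS[C@@H:2]1[N:9]=[N:4][C@@H:1](S(=O)(=O)c2ccccc2)[CH2:8]1`. The step drawn here, read from left to right, is a 1,3-dipolar cycloaddition of a diazo compound to an alkene. What sits on C1? One hydrogen and a sulfonyl group, bonded through its sulfur, which carries two oxygens and a phenyl ring. From C1 the chain runs on to N4 and N9, and this makes up the diazo compound `[N-:9]=[N+:4]=[CH:1]S(=O)(=O)c1ccccc1`, with the formal positive charge on N4 and the formal negative charge on N9. And the partner? The alkene `[CH2:8]=[CH:2]SC` is methyl vinyl sulfide: C2 bears one hydrogen and a methylthio group, bonded through sulfur, and C8 is the methylene end of the C8-C2 double bond. Which atoms meet on the product side? C1 meets C8, and N9 meets C2: C1-C8 forms and N9-C2 forms, two new bonds. C1-N4 drops to a single bond. C8-C2 drops to a single bond as well. Is any bond gone altogether? No: every pair of atoms bonded on the left is still bonded on the right. And what is the product? The molecule `CS[C@H:2]1[CH2:8][C@H:1](S(=O)(=O)c2ccccc2)[N:4]=[N:9]1` is a pyrazoline, a five-membered ring of three carbons and two nitrogens. N4 and N9 are joined there by a double bond, and their formal charges are gone. The drawing fixes a configuration at C1 and at C2, the two ring carbons that carry the sulfonyl and methylthio groups. All energies are electronic energies in the gas phase; the two levels differ in how the energy is computed, not in the structures: the geometries are those of B3LYP-D3(BJ)/def2-SVP; reaction energies are differences between the separate, relaxed molecules of the two sides. For this step the calculation gives a reaction energy of -37.3 kcal/mol at M06-2X/def2-TZVP and of -40.9 kcal/mol at ωB97M-V/def2-TZVP, a shift of -3.6 kcal/mol. For this class (719 counted steps), the median shift is -4.3 kcal/mol, with eight of ten between -4.9 kcal/mol and -3.6 kcal/mol; this step, one of those counted, lies at the upper end of that span. Given a further step of the class, take 4.3 kcal/mol off its reaction energy at M06-2X/def2-TZVP to estimate the one at ωB97M-V/def2-TZVP, usually to within 0.7 kcal/mol, that span's farthest reach from its median; the margin tells how well the one level can stand in for the other in this class, not how accurate either is. Worked on this step, -37.3 kcal/mol less 4.3 kcal/mol makes -41.6 kcal/mol; at ωB97M-V/def2-TZVP the calculation gives -40.9 kcal/mol, a gap of 0.7 kcal/mol, inside the margin.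

How often such an estimate holds was counted on some computed cases of the class; for further cases it may hold less often.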